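Let us begin with the groups around the reacting atoms, as drawn: `c1c2c(c(S(=O)(=O)c3cc(C)cc(C)c3)c(C(=O)NCc3[c:3]c(ncn3)OC[CH:7]=[CH2:5])[nH]2)cc(c1)Cl>>C(c1ncnc2[c:3]1[C@H:7]([CH2:5])CO2)NC(c1[nH]c2ccc(Cl)cc2c1S(=O)(=O)c1cc(C)cc(c1)C)=O`. C3 is a carbon with an open valence in a six-membered ring that holds two nitrogens. The ring carbon on one side of C3 bears an oxygen, and from that oxygen the allyl group runs through a methylene to C7 and on to the terminal C5. The ring carbon on the other side of C3 carries a methylene linked to the amide nitrogen, and the amide leads to the chlorinated indole with its sulfonyl group. The change drawn is an attack of an aryl radical on an allyl group that makes a five-membered ring. The drawing gives C7-C3 as the new bond, and C5-C7 turns into a single bond. In the product, C5 is a methylene outside the new ring, and it carries the open valence.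

So we have some questions for the board. How close are C7 and C3 at the saddle point? How long is C5-C7 there? How high is the barrier, and where does the step finish?

We take the double bond of the allyl group as our reference, with C5-C7 measuring 1.33 Å at the start of the path. For the transition state, the calculation shows a C7-C3 length of 2.27 Å in the transition state and a C5-C7 distance of 1.35 Å at the saddle point. Beside these we write a C7-C3 distance of 1.51 Å at the product end and a C5-C7 distance of 1.48 Å in the path's last minimum.

Now we turn to the energies. Here, gas-phase electronic energy is meant, counted from the path's first minimum. The energies and coordinates are those of a neural network potential named OrbMol v2. For the height, we write down a 3.3 kcal/mol barrier. For the finish, we write down a -32.9 kcal/mol reaction energy from one end of the path to the other. The path was traced from one starting conformer. The potential mimics ωB97M-V/def2-TZVPD.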